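`COC(=O)[C:9]1=[C:6](c2ccc(Cl)cc2)[C@H:5]2O[C@@H:7]1[CH:1]=[CH:4]2`

Start with the drawing. The bicyclic frame carries the ester group on C9 and a chloro-substituted aryl ring on C6, and those two carbons share the ring double bond. C6 is tied to C5, and C9 is tied to C7. C5 and C7 are the bridgehead carbons: each carries one hydrogen, an oxygen bridge links them, and the doubly bonded pair C1 and C4 makes up a second bridge between them.

The step as drawn is `COC(=O)[C:9]1=[C:6](c2ccc(Cl)cc2)[C@H:5]2O[C@@H:7]1[CH:1]=[CH:4]2>>COC(=O)[C:9]#[C:6]c1ccc(Cl)cc1.o1[cH:5][cH:4][cH:1][cH:7]1`.

The step drawn here, read from left to right, is a retro-Diels-Alder loss of an alkyne from a 7-oxanorbornadiene to a furan.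

C5-C6 breaks and C7-C9 breaks, so the alkyne leaves with both of its groups, and the oxygen bridge goes off in furan. C9-C6 goes from the double bond of the drawing to the triple bond of the alkyne.

From the structures alone, one would expect this fragmentation to cost energy overall. The forecaster reasoned that the caged reactant would gain from opening up to furan. It thought that turning a substituted alkene into an alkyne would be unfavourable in bond energy. It reasoned that the separate fragments would fail to recover the two single bonds lost. The reaction energy should then come out positive on the electronic surface. The forecaster judged that the barrier would be that reaction energy plus the extra cost of reaching the transition state.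

How high is the climb? Unless something else is named, an energy here is an electronic energy at ωB97M-V/def2-TZVP on geometries from B3LYP-D3(BJ)/def2-SVP in the gas phase, and a barrier is counted from the reactant at its lowest located minimum. The calculation finds a 41.3 kcal/mol barrier in electronic energy above the reactant at its lowest located minimum at ωB97M-V/def2-TZVP//B3LYP-D3(BJ)/def2-SVP in the gas phase. On the height of this climb, the blind forecast of 32.0 kcal/mol for the barrier in electronic energy above the reactant at its lowest located minimum at ωB97M-V/def2-TZVP//B3LYP-D3(BJ)/def2-SVP in the gas phase came out 9.3 kcal/mol too low.

A chemist planning a reaction will meet this saddle point quoted in several ways. Zero-point energy is the next term to bring in, and with it the figure is a 38.9 kcal/mol barrier in electronic energy with zero-point energy above the reactant at its lowest located minimum at ωB97M-V/def2-TZVP//B3LYP-D3(BJ)/def2-SVP in the gas phase. The enthalpy of activation is the difference in heat content between the saddle point and the reactant, with zero-point and thermal energy added to the electronic energy. Going from electronic energy to enthalpy at B3LYP-D3(BJ)/def2-SVP in the gas phase lowers the barrier, counted from the reactant at its lowest located minimum, by 1.8 kcal/mol.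

Free energy comes next, and the harmonic treatment gives a 37.4 kcal/mol barrier in free energy (harmonic, 1 atm) above the reactant at its lowest located minimum at ωB97M-V/def2-TZVP//B3LYP-D3(BJ)/def2-SVP in the gas phase. In that same harmonic treatment, the other standard state gives a 37.4 kcal/mol barrier in free energy (harmonic, 1 M) above the reactant at its lowest located minimum at ωB97M-V/def2-TZVP//B3LYP-D3(BJ)/def2-SVP in the gas phase. With the low modes treated after Grimme, the figure is a 38.0 kcal/mol barrier in free energy (low modes after Grimme, 1 atm) above the reactant at its lowest located minimum at ωB97M-V/def2-TZVP//B3LYP-D3(BJ)/def2-SVP in the gas phase. That treatment at the other standard state gives a 38.0 kcal/mol barrier in free energy (low modes after Grimme, 1 M) above the reactant at its lowest located minimum at ωB97M-V/def2-TZVP//B3LYP-D3(BJ)/def2-SVP in the gas phase.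

Where does the count begin? The minimum at the reactant end of the path is a starting point of its own, and from it the calculation has a 41.3 kcal/mol barrier in electronic energy above the minimum at the reactant end of the path at ωB97M-V/def2-TZVP//B3LYP-D3(BJ)/def2-SVP in the gas phase.

Now to where the step leads. The path ends on a 14.5 kcal/mol reaction energy in electronic energy between the minima at the two ends of the path at ωB97M-V/def2-TZVP//B3LYP-D3(BJ)/def2-SVP in the gas phase. Those same minima give an 11.8 kcal/mol reaction energy in electronic energy between the minima at the two ends of the path at B3LYP-D3(BJ)/def2-SVP in the gas phase. Full separation gives a 19.5 kcal/mol reaction energy in electronic energy between the separate, relaxed molecules of the two sides at ωB97M-V/def2-TZVP//B3LYP-D3(BJ)/def2-SVP in the gas phase. The blind forecast of 11.0 kcal/mol for the reaction energy in electronic energy between the separate, relaxed molecules of the two sides at ωB97M-V/def2-TZVP//B3LYP-D3(BJ)/def2-SVP in the gas phase came out 8.5 kcal/mol too low.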